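The reactant `[H]/[N:3]=[CH:4]/[N:8]=[C:5]1[CH2:10][CH2:7]1` is a three-membered carbon ring made of C5, C10 and C7. C5 carries an exocyclic double bond to N8, and N8 is joined through the methine carbon C4 to a terminal imine nitrogen, N3, which bears a hydrogen. C10 and C7 are both methylene groups, and H10 is one of the two hydrogens on C10. The product `[CH3:7][c:5]1[n:8][cH:4][nH:3][cH:10]1` is a five-membered ring of C5, N8, C4, N3 and C10, with C7 as a methyl group on C5. Setting the two drawings side by side gives the bookkeeping. C7-C10 breaks, so the small ring is opened. C10-H10 breaks and C7-H10 forms, so the hydrogen changes its carbon and the methylene group becomes a methyl group. C10-N3 forms, and with it the five-membered ring closes. The remaining bonds of the new ring, C5-C10, C5-N8, C4-N8 and N3-C4, are redistributed between the drawings as well.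

What would one expect from the structures alone? The forecaster reasoned that a hydrogen shift between two carbons whose own bond is breaking would demand a bridged arrangement of H10 over C10 and C7. It reasoned further that the chain of nitrogens would have to curl round while the small ring opens, and that coupling these motions in one step should be costly. The forecaster expected the gain from the ring being built to temper that cost. The forecaster judged the product to be much the more stable side, and it inferred that the hydrogen-transfer part of the saddle point should look like the reactant. The bond from H10 to C10 would then be stretched to a bridging value, while the bond from H10 to C7 would still be the longer of the two. On that reasoning the forecaster expected the loss in the breaking bond to hydrogen to exceed the gain in the forming one.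

The geometry comes next. In the reactant the calculation gives C10-H10 measuring 1.09 Å in the reactant as the data set optimised it and C7-C10 measuring 1.56 Å. The saddle point shows C10-H10 at 1.31 Å and C7-C10 at 1.96 Å and C7-H10 at 1.41 Å and C10-N3 at 2.38 Å at the transition state. For comparison, the product has C7-H10 measuring 1.10 Å in the product as the data set optimised it and C10-N3 measuring 1.39 Å. On the breaking bond to hydrogen: the blind forecast of 1.30 Å for C10-H10 at the transition state is 0.01 Å shorter than the calculated value and counts as a hit. On the forming one: the forecast of 1.45 Å for C7-H10 is 0.04 Å longer than the calculated value and counts as a hit. The mode that carries the hydrogen has a single imaginary frequency of 1297i cm-1.

Lengths of different kinds of bond are awkward to compare, and bond orders serve here: bond orders are Wiberg bond orders in the IAO basis and charges are IAO charges, at B3LYP-D3(BJ)/def2-SVP on the data set's geometries. For the hydrogen the calculation gives a C10-H10 bond order of 0.51 at the transition state and a C7-H10 bond order of 0.42. As shares of the whole change, C10-H10 has made 46% of its change in bond order, and C7-H10 has made 43% of its change in bond order. On these two bonds: the blind forecast that C10-H10 would be further along than C7-H10 at the transition state does not hold: C10-H10 and C7-H10 are about equally far along at the transition state. For the ring carbon-carbon bond, C7-C10 has made 51% of its change in bond order at the transition state. The ring closure is a separate matter: C10-N3 has made 14% of its change in bond order, and at the transition state, C10-H10 is further along than C10-N3. The skeleton of the new ring shows a C5-C10 bond order of 1.24 at the transition state and a C5-N8 bond order of 1.60, and in the chain an N3-C4 bond order of 1.81 and a C4-N8 bond order of 1.14. Does the migrating hydrogen carry charge? The calculation gives a charge of 0.15 e on H10 in the reactant as the data set optimised it and then a charge of 0.18 e on H10 at the transition state. Over all four bonds, on average the four forming and breaking bonds stand at 38% of their change in bond order, and this is an early transition state.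

Now the energies, and their convention: barriers are counted from the reactant as the data set optimised it; unless something else is named they are given in electronic energy, in the gas phase, at B97-D3/def2-mSVP. The data set of Grambow, Pattanaik and Green reports no path followed down from this saddle point; it checked that the motion of the imaginary mode fits the bonds that change; the energies at B97-D3/def2-mSVP are the set's, and the bond orders, the charges and any energy named at B3LYP-D3(BJ)/def2-SVP are ours, on the set's geometries. The data set lists this step in the opposite direction: the side told here as the reactant is the one that it lists as the product, and the barrier told here is counted from the data set's own energies of the saddle point and of that side. The calculation gives a barrier in electronic energy at B97-D3/def2-mSVP in the gas phase (above the reactant as the data set optimised it) that comes to 54.5 kcal/mol. On the height of the barrier: the blind forecast of 50.0 kcal/mol for the barrier in electronic energy at B97-D3/def2-mSVP in the gas phase (above the reactant as the data set optimised it) lies 4.5 kcal/mol under the calculated value. The two sides are separated by a reaction energy of -53.4 kcal/mol in electronic energy at B97-D3/def2-mSVP in the gas phase (between the two sides as the data set optimised them). The way back has a reverse barrier of 107.9 kcal/mol in electronic energy at B97-D3/def2-mSVP in the gas phase (above the product as the data set optimised it).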